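I read the drawing before anything else. The first member is `CC[C:9]#[N+:6][N-:3]C.O=[N+]([O-])c1ccc([C:7]#[CH:4])cc1>>CC[c:9]1[n:6][n:3](C)[cH:4][c:7]1-c1ccc([N+](=O)[O-])cc1`. One partner is `CC[C:9]#[N+:6][N-:3]C`, and all five members share it. It has an ethyl group on C9 and a methyl group on N3, with N6 between them. As drawn, N6 carries a formal positive charge and N3 a formal negative one. The other partner is an alkyne with a triple bond between C7 and C4. C4 is the terminal carbon and bears one hydrogen. C7 bears the group that varies, and here that group is 4-nitrophenyl, with its nitro group opposite the ring carbon bonded to C7. The varied group sits right on a reacting atom.

Two bonds must form: C9-C7 and N3-C4. Nothing is drawn as breaking. The product has a ring of five atoms: C9, N6, N3, C4 and C7. In that ring the varied group stays on C7, right beside the ethyl-bearing C9. The methyl group on N3 stands next to the hydrogen-bearing C4. I commit to that mapping for every member.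

Now the other four alkynes, in turn. The trimethylsilyl member uses `[CH:4]#[C:7][Si](C)(C)C`, with silicon bonded to C7 and three methyl groups on silicon. The 2-pyridyl member uses `[CH:4]#[C:7]c1ccccn1`, with a ring carbon on C7 and the ring nitrogen directly beside that carbon. The 4-fluorophenyl member uses `[CH:4]#[C:7]c1ccc(F)cc1`, with a ring carbon on C7 and fluorine opposite that carbon. The dimethoxyboryl member uses `[CH:4]#[C:7]B(OC)OC`, with boron on C7 and two methoxy groups on boron. I sort them by the atom bonded to C7. Three members put a ring carbon there: 4-nitrophenyl, 2-pyridyl and 4-fluorophenyl. One puts silicon there, and one puts boron there.

Before any energy, I recall what a forecaster reasoned from the structures alone. The forecaster reasoned that the barrier would hang mainly on how low the empty orbital of the alkyne would lie and on how much room C7 would offer. The forecaster reasoned that the empty orbital on boron would pull that level down strongly and would soak up charge, so the dimethoxyboryl member should have the lowest barrier. The forecaster judged that the 4-nitrophenyl member would come next as a strong acceptor through the ring. The forecaster judged that the 2-pyridyl member would follow as a weaker acceptor. The forecaster expected that the 4-fluorophenyl member would come after it, with only mild activation. The forecaster argued that silicon would be a weak donor and that the trimethylsilyl group would get in the way of C9, so that member should have the highest barrier.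

Now I want energies. Energies are given in electronic energy at ωB97M-V/def2-TZVP//B3LYP-D3(BJ)/def2-SVP in the gas phase and a barrier is counted from the separated molecules, unless something else is named. The blind forecast that the barriers would rise in the order the dimethoxyboryl member, the 4-nitrophenyl member, the 2-pyridyl member, the 4-fluorophenyl member and the trimethylsilyl member holds as far as the calculation tells them apart: in rising order of the barrier in electronic energy above the separated molecules at ωB97M-V/def2-TZVP//B3LYP-D3(BJ)/def2-SVP in the gas phase: the dimethoxyboryl member, 2.7 kcal/mol; the 4-nitrophenyl member, 4.4 kcal/mol, and the 2-pyridyl member, 4.5 kcal/mol, about the same; the trimethylsilyl member, 5.9 kcal/mol, and the 4-fluorophenyl member, 6.5 kcal/mol, about the same. That spans a range of 3.8 kcal/mol between the lowest and the highest value of the barrier in electronic energy above the separated molecules at ωB97M-V/def2-TZVP//B3LYP-D3(BJ)/def2-SVP in the gas phase in the series. Beside it stands a range of 4.4 kcal/mol between the lowest and the highest value of the barrier in electronic energy above the separated molecules at B3LYP-D3(BJ)/def2-SVP in the gas phase in the series. I also note a barrier of -1.0 kcal/mol in electronic energy above the separated molecules at B3LYP-D3(BJ)/def2-SVP in the gas phase for the dimethoxyboryl member.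

I take one quantity at a time, starting with the reaction energies. In rising order of the reaction energy in electronic energy between the separate, relaxed molecules of the two sides at ωB97M-V/def2-TZVP//B3LYP-D3(BJ)/def2-SVP in the gas phase: the 2-pyridyl member, -116.2 kcal/mol; the 4-nitrophenyl member, -113.9 kcal/mol; the 4-fluorophenyl member, -112.3 kcal/mol; the dimethoxyboryl member, -110.6 kcal/mol; the trimethylsilyl member, -107.8 kcal/mol. Does the reaction energy go along with the barrier here? Among the five members, in five of the eight pairs that differ in both, the lower barrier in electronic energy above the separated molecules at ωB97M-V/def2-TZVP//B3LYP-D3(BJ)/def2-SVP in the gas phase goes with the lower reaction energy between the separate, relaxed molecules of the two sides, in the other three with the higher: the two do not go one way together.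

Next I turn to the transition state. By bond order is meant the Wiberg bond order in the IAO basis, by charge the IAO charge, at B3LYP-D3(BJ)/def2-SVP. The transition state is early in all five members. I measure the new carbon-carbon bond there. In rising order of the length of C9-C7 at the transition state: the 4-fluorophenyl member, 2.40 Å; the 2-pyridyl member, 2.44 Å; the 4-nitrophenyl member, 2.48 Å, and the trimethylsilyl member, 2.48 Å, and the dimethoxyboryl member, 2.50 Å, about the same. Does the C9-C7 distance at the transition state go along with the barrier? Among the five members, in four of the five pairs that differ in both, the lower barrier in electronic energy above the separated molecules at ωB97M-V/def2-TZVP//B3LYP-D3(BJ)/def2-SVP in the gas phase goes with the longer C9-C7 distance at the transition state, in the other one with the shorter; in three further pairs the barrier differs though that distance does not.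

Now the charge on C7, the atom that bears the group. In rising order of the charge on C7 at the transition state: the trimethylsilyl member, -0.37 e; the dimethoxyboryl member, -0.19 e; the 2-pyridyl member, -0.08 e, and the 4-nitrophenyl member, -0.08 e, and the 4-fluorophenyl member, -0.07 e, about the same. Does that charge go along with the barrier? Among the five members, in three of the six pairs that differ in both, the lower barrier in electronic energy above the separated molecules at ωB97M-V/def2-TZVP//B3LYP-D3(BJ)/def2-SVP in the gas phase goes with the more negative charge on C7 at the transition state, in the other three with the less negative: the two do not go one way together; in two further pairs the barrier differs though that charge does not.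

Now the two new bonds, one member at a time. C9-C7 has made 12% of its change in bond order at the transition state of the 4-nitrophenyl member, and N3-C4 has made 19% of its change in bond order. For boron on C7 I find this: C9-C7 has made 12% of its change in bond order at the transition state of the dimethoxyboryl member, and N3-C4 has made 20% of its change in bond order. Silicon on C7 comes last. C9-C7 has made 15% of its change in bond order at the transition state of the trimethylsilyl member, and N3-C4 has made 18% of its change in bond order. N3-C4 and C9-C7 are about equally far along at the transition state of the trimethylsilyl member.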